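`C[SiH2:3][C:2](c1cccc(C(F)(F)F)c1)=[O:4]`

Right, what sits where. C2 is a carbonyl carbon. It holds O4 by a double bond, and it also carries Si3 and an aromatic ring. That ring has a trifluoromethyl group meta to C2. Si3 bears a methyl group and two hydrogens. I write the step down: `C[SiH2:3][C:2](c1cccc(C(F)(F)F)c1)=[O:4]>>C[SiH2:3][O:4][C:2]c1cccc(C(F)(F)F)c1`. The step drawn here, read from left to right, is a 1,2-shift of silicon from carbon to oxygen in an acylsilane. On the right, Si3 sits on O4, and C2 is bonded to O4 and the ring and to nothing else. So Si3-C2 breaks and Si3-O4 forms in the same step. C2-O4 drops to a single bond.

Those are the changes I have to price. How high is the saddle point between the two ends? How far apart in energy do the two ends lie? And how much do those two numbers differ from level to level?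

The saddle point and the minima on both sides were optimised at B3LYP-D3(BJ)/def2-SVP. I begin there. Here the level is B3LYP-D3(BJ)/def2-SVP in the gas phase, energies are told in electronic energy and a barrier is measured from the reactant at its lowest located minimum, save where something else is named. The saddle point carries a 36.3 kcal/mol barrier at B3LYP-D3(BJ)/def2-SVP in the gas phase, in electronic energy, above the reactant at its lowest located minimum. The two ends are separated by a reaction energy of 31.7 kcal/mol at B3LYP-D3(BJ)/def2-SVP in the gas phase, in electronic energy, between the reactant and the product, each at its lowest located minimum.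

Now the other levels, each a single point on those optimised structures. I start with B3LYP/def2-SVP, the geometry's own level with the dispersion term removed. Here I get a 34.9 kcal/mol barrier at B3LYP/def2-SVP//B3LYP-D3(BJ)/def2-SVP in the gas phase, in electronic energy, above the reactant at its lowest located minimum. For the two ends the calculation gives a reaction energy of 29.9 kcal/mol at B3LYP/def2-SVP//B3LYP-D3(BJ)/def2-SVP in the gas phase, in electronic energy, between the reactant and the product, each at its lowest located minimum. At B3LYP-D3(BJ)/def2-SVP, in electronic energy, the D3(BJ) dispersion term raises the barrier, counted from the reactant at its lowest located minimum, by 1.4 kcal/mol.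

I move on and change the basis set. Next comes B3LYP/6-31G(d). This single point yields a 32.8 kcal/mol barrier at B3LYP/6-31G(d)//B3LYP-D3(BJ)/def2-SVP in the gas phase, in electronic energy, above the reactant at its lowest located minimum. For the two ends I find a reaction energy of 29.3 kcal/mol at B3LYP/6-31G(d)//B3LYP-D3(BJ)/def2-SVP in the gas phase, in electronic energy, between the reactant and the product, each at its lowest located minimum. Going from B3LYP-D3(BJ)/def2-SVP to B3LYP/6-31G(d)//B3LYP-D3(BJ)/def2-SVP, in electronic energy in the gas phase, lowers the barrier, counted from the reactant at its lowest located minimum, by 3.5 kcal/mol.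

Now I keep that basis set and change the functional, which brings me to M06-2X/6-31G(d). Its saddle point carries a 32.2 kcal/mol barrier at M06-2X/6-31G(d)//B3LYP-D3(BJ)/def2-SVP in the gas phase, in electronic energy, above the reactant at its lowest located minimum. The two ends are separated by a reaction energy of 28.2 kcal/mol at M06-2X/6-31G(d)//B3LYP-D3(BJ)/def2-SVP in the gas phase, in electronic energy, between the reactant and the product, each at its lowest located minimum. Going from B3LYP-D3(BJ)/def2-SVP to M06-2X/6-31G(d)//B3LYP-D3(BJ)/def2-SVP, in electronic energy in the gas phase, lowers the barrier, counted from the reactant at its lowest located minimum, by 4.1 kcal/mol.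

I stay with that functional and take a second basis set: M06-2X/def2-TZVP. This single point yields a 29.9 kcal/mol barrier at M06-2X/def2-TZVP//B3LYP-D3(BJ)/def2-SVP in the gas phase, in electronic energy, above the reactant at its lowest located minimum. For the two ends I find a reaction energy of 24.6 kcal/mol at M06-2X/def2-TZVP//B3LYP-D3(BJ)/def2-SVP in the gas phase, in electronic energy, between the reactant and the product, each at its lowest located minimum. Going from B3LYP-D3(BJ)/def2-SVP to M06-2X/def2-TZVP//B3LYP-D3(BJ)/def2-SVP, in electronic energy in the gas phase, lowers the barrier, counted from the reactant at its lowest located minimum, by 6.4 kcal/mol.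

One level remains, PBE0-D3(BJ)/def2-SVP. Its saddle point carries a 35.9 kcal/mol barrier at PBE0-D3(BJ)/def2-SVP//B3LYP-D3(BJ)/def2-SVP in the gas phase, in electronic energy, above the reactant at its lowest located minimum. The two ends are separated by a reaction energy of 33.9 kcal/mol at PBE0-D3(BJ)/def2-SVP//B3LYP-D3(BJ)/def2-SVP in the gas phase, in electronic energy, between the reactant and the product, each at its lowest located minimum. Going from B3LYP-D3(BJ)/def2-SVP to PBE0-D3(BJ)/def2-SVP//B3LYP-D3(BJ)/def2-SVP, in electronic energy in the gas phase, moves the barrier, counted from the reactant at its lowest located minimum, by 0.4 kcal/mol: the two values count as about the same.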